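Let us put the step on the board and read it from left to right: `COC(=O)[CH-:7][S@+:5](C)[CH2:9][C:3](Br)=[CH2:1]>>COC(=O)[C@@H:7]([CH2:1][C:3](Br)=[CH2:9])[S:5]C`. One bond has to be made and one has to be broken: C1-C7 forms, and C9-S5 breaks. Now look at the three carbons in between. C3-C9 rises to a double bond and C1-C3 drops to a single bond, so the alkene that starts at the C1 end finishes at the C9 end, with the bromine still on C3. On the left, C7 carries the ester group and the negative charge, while S5 carries the positive charge and a methyl group. On the right, both charges are gone: C7 holds a hydrogen, the ester group, S5 and C1, and S5 is a neutral sulfur with its methyl group.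

As drawn, from left to right, this step is a [2,3]-sigmatropic rearrangement of an allylic sulfonium or ammonium ylide.

Now to a word we throw around at this board: the barrier. How high does the saddle point between these two structures stand? And when we quote a height, what exactly are we quoting: which kind of energy, counted from where, at which level? We need to fix that before we write anything down.

For this discussion, energies are given in electronic energy at ωB97M-V/def2-TZVP//B3LYP-D3(BJ)/def2-SVP in the gas phase, unless something else is named, and a barrier is counted from the reactant at its lowest located minimum. The step faces a barrier in electronic energy above the reactant at its lowest located minimum at ωB97M-V/def2-TZVP//B3LYP-D3(BJ)/def2-SVP in the gas phase that comes to 16.1 kcal/mol.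

Next we hold the structures still and change only the way the energy is evaluated at them. How much does the height depend on that choice? Side by side, the barrier in electronic energy above the reactant at its lowest located minimum in the gas phase, always with the saddle point and the minima on both sides as optimised at B3LYP-D3(BJ)/def2-SVP, comes to 7.5 kcal/mol at B3LYP-D3(BJ)/def2-SVP, 12.1 kcal/mol at M06-2X/6-31G(d), 10.2 kcal/mol at PBE0-D3(BJ)/def2-SVP, 15.8 kcal/mol at ωB97X-D/def2-TZVP and 16.1 kcal/mol at ωB97M-V/def2-TZVP.

Let us now take the entries one at a time, each against the level that gave us the geometries. Set against B3LYP-D3(BJ)/def2-SVP, M06-2X/6-31G(d)//B3LYP-D3(BJ)/def2-SVP raises the barrier, counted from the reactant at its lowest located minimum, by 4.6 kcal/mol, both in electronic energy in the gas phase. Next on the board, set against B3LYP-D3(BJ)/def2-SVP, PBE0-D3(BJ)/def2-SVP//B3LYP-D3(BJ)/def2-SVP raises the barrier, counted from the reactant at its lowest located minimum, by 2.7 kcal/mol, both in electronic energy in the gas phase. For the third comparison, set against B3LYP-D3(BJ)/def2-SVP, ωB97X-D/def2-TZVP//B3LYP-D3(BJ)/def2-SVP raises the barrier, counted from the reactant at its lowest located minimum, by 8.3 kcal/mol, both in electronic energy in the gas phase.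

Where does the step lead? On the right of the board stands `C=C(Br)C[C@@H](SC)C(=O)OC`, the neutral end of the path. The step has a reaction energy of -37.4 kcal/mol in electronic energy between the minima at the two ends of the path at B3LYP-D3(BJ)/def2-SVP in the gas phase. It also has a reaction energy of -35.1 kcal/mol in electronic energy between the minima at the two ends of the path at ωB97M-V/def2-TZVP//B3LYP-D3(BJ)/def2-SVP in the gas phase.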